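Notes to self on one cycloaddition step, read off the drawings before any energies. The first molecule, `C=CC[N+:3](=[CH2:8])[O-:7]`, has N3 carrying a formal positive charge, a double bond to the methylene carbon C8, an oxide oxygen O7 with the formal negative charge, and an allyl group as the third substituent on N3. The allyl double bond appears unchanged on both sides of the equation, so it is a spectator. The second molecule, `CC(=O)O[CH:6]=[CH2:1]`, is an alkene whose carbon C6 bears the acetoxy group through oxygen, while C1 is a plain methylene end.

The product is `C=CC[N:3]1[CH2:8][CH2:1][C@@H:6](OC(C)=O)[O:7]1`. Reading its ring closures: C8-C1 forms and O7-C6 forms, two new bonds. C8-N3 drops to a single bond, and C1-C6 drops to a single bond as well. The acetoxy group ends up on the ring carbon next to the ring oxygen, and C6 becomes a stereocentre. At the saddle point the reacting atoms form a ring of five atoms, N3, C8, C1, C6 and O7, and the approach is the exo one.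

All structures, meaning the saddle point and the minima on both sides, were optimised at B3LYP-D3(BJ)/def2-SVP in the gas phase; every other level is a single point on those geometries.

Open questions for later: how high is the barrier at the level that produced the geometries? What does each of the other two levels make of it, and of the reaction energy? By how much does each differ from the starting level?

Convention before any energy: barriers are counted from the separated molecules; unless something else is named they are given in electronic energy, in the gas phase, at B3LYP-D3(BJ)/def2-SVP. For the barrier at the geometry's own level the calculation gives a 5.7 kcal/mol barrier in electronic energy above the separated molecules at B3LYP-D3(BJ)/def2-SVP in the gas phase. Alongside it stands a reaction energy in electronic energy between the separate, relaxed molecules of the two sides at B3LYP-D3(BJ)/def2-SVP in the gas phase that comes to -37.7 kcal/mol.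

Next level by name. Here the computed result is a 7.0 kcal/mol barrier in electronic energy above the separated molecules at M06-2X/6-31G(d)//B3LYP-D3(BJ)/def2-SVP in the gas phase. As for the shift, going from B3LYP-D3(BJ)/def2-SVP to M06-2X/6-31G(d)//B3LYP-D3(BJ)/def2-SVP, in electronic energy in the gas phase, raises the barrier, counted from the separated molecules, by 1.3 kcal/mol. The ring closure itself comes with a reaction energy in electronic energy between the separate, relaxed molecules of the two sides at M06-2X/6-31G(d)//B3LYP-D3(BJ)/def2-SVP in the gas phase that comes to -48.0 kcal/mol.

Third level. The single points yield an 8.1 kcal/mol barrier in electronic energy above the separated molecules at ωB97X-D/def2-SVP//B3LYP-D3(BJ)/def2-SVP in the gas phase. For the two sides of the equation I note a reaction energy in electronic energy between the separate, relaxed molecules of the two sides at ωB97X-D/def2-SVP//B3LYP-D3(BJ)/def2-SVP in the gas phase that comes to -44.6 kcal/mol. For the shift against the starting level, going from B3LYP-D3(BJ)/def2-SVP to ωB97X-D/def2-SVP//B3LYP-D3(BJ)/def2-SVP, in electronic energy in the gas phase, raises the barrier, counted from the separated molecules, by 2.4 kcal/mol.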